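How high is the barrier of the step `FC(F)(F)/[CH:3]=[CH:6]/[CH:4]=[CH2:2].CN(C)C(=O)C[CH:8]=[O:7]>>CN(C)C(=O)C[C@@H:8]1[C@@H:3](C(F)(F)F)[CH:6]=[CH:4][CH2:2][O:7]1`, and how far does that number differ from level to level on one set of geometries?

Two bonds form, C3-C8 and C2-O7, and none breaks outright. C8-O7 drops to a single bond, C3-C6 and C4-C2 each drop to a single bond, and C6-C4 rises to a double bond. In the open chain, C3 carries the trifluoromethyl group and C2 is the methylene end. C8 is the carbonyl carbon, and its side chain ends in the dimethylamide group. O7, C8, C3, C6, C4 and C2 make up the six-membered ring of the product, and its one double bond lies between C6 and C4. The step drawn here, read from left to right, is a hetero-Diels-Alder reaction of a diene with a heterodienophile.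

The saddle point of this step and the minima on both sides were optimised at B3LYP-D3(BJ)/def2-SVP. At that saddle point the reacting atoms form a ring of six atoms, and the shape is exo. Every other level in this answer is a single point on those same geometries. Two questions are open. What barrier does each level give on these structures? And what reaction energy does each level give?

Here the level is B3LYP-D3(BJ)/def2-SVP in the gas phase, energies are told in electronic energy and a barrier is measured from the separated molecules, save where something else is named. The geometry's own level assigns this step a 15.2 kcal/mol barrier above the separated molecules, in electronic energy at B3LYP-D3(BJ)/def2-SVP in the gas phase. A single point on the same structures yields a 25.5 kcal/mol barrier above the separated molecules, in electronic energy at B3LYP/6-31G(d)//B3LYP-D3(BJ)/def2-SVP in the gas phase. The next single point comes to a 14.9 kcal/mol barrier above the separated molecules, in electronic energy at B3LYP-D3(BJ)/6-31G(d)//B3LYP-D3(BJ)/def2-SVP in the gas phase. Two single points remain, and the first of them gives a 25.2 kcal/mol barrier above the separated molecules, in electronic energy at ωB97X-D/def2-TZVP//B3LYP-D3(BJ)/def2-SVP in the gas phase. The second assigns the step a 22.9 kcal/mol barrier above the separated molecules, in electronic energy at ωB97M-V/def2-TZVP//B3LYP-D3(BJ)/def2-SVP in the gas phase.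

Now the two ends of the step, taken in the same order of levels. The geometry's own level has a -27.1 kcal/mol reaction energy between the separate, relaxed molecules of the two sides, in electronic energy at B3LYP-D3(BJ)/def2-SVP in the gas phase. The opening single point has a -18.1 kcal/mol reaction energy between the separate, relaxed molecules of the two sides, in electronic energy at B3LYP/6-31G(d)//B3LYP-D3(BJ)/def2-SVP in the gas phase. The next one yields a -26.4 kcal/mol reaction energy between the separate, relaxed molecules of the two sides, in electronic energy at B3LYP-D3(BJ)/6-31G(d)//B3LYP-D3(BJ)/def2-SVP in the gas phase. Then comes a -25.4 kcal/mol reaction energy between the separate, relaxed molecules of the two sides, in electronic energy at ωB97X-D/def2-TZVP//B3LYP-D3(BJ)/def2-SVP in the gas phase. The list of reaction energies closes with a -27.7 kcal/mol reaction energy between the separate, relaxed molecules of the two sides, in electronic energy at ωB97M-V/def2-TZVP//B3LYP-D3(BJ)/def2-SVP in the gas phase.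

What remains is the size of each shift in the barrier, once more in the same order. For the opening single point, set against B3LYP-D3(BJ)/def2-SVP, B3LYP/6-31G(d)//B3LYP-D3(BJ)/def2-SVP raises the barrier, counted from the separated molecules, by 10.3 kcal/mol; both barriers are in electronic energy in the gas phase. For the next one, set against B3LYP-D3(BJ)/def2-SVP, B3LYP-D3(BJ)/6-31G(d)//B3LYP-D3(BJ)/def2-SVP moves the barrier, counted from the separated molecules, by 0.3 kcal/mol: the two values count as about the same; both barriers are in electronic energy in the gas phase. For the third single point, set against B3LYP-D3(BJ)/def2-SVP, ωB97X-D/def2-TZVP//B3LYP-D3(BJ)/def2-SVP raises the barrier, counted from the separated molecules, by 10.0 kcal/mol; both barriers are in electronic energy in the gas phase. For the final single point, set against B3LYP-D3(BJ)/def2-SVP, ωB97M-V/def2-TZVP//B3LYP-D3(BJ)/def2-SVP raises the barrier, counted from the separated molecules, by 7.7 kcal/mol; both barriers are in electronic energy in the gas phase.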